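What is the barrier of the step `CO[C:9]1=[C:5](Cl)[CH2:1][N:3]=[N:4][CH2:2]1>>CO[C:9]([C:5](Cl)=[CH2:1])=[CH2:2].[N:3]#[N:4]`, and what does that figure mean when it can be quoted in several ways?

A methoxy group sits on C9 and a chlorine on C5, and these two carbons carry the double bond of the ring. C5 is joined to the methylene carbon C1, and C9 to the methylene carbon C2. C1 is bonded to N3, C2 is bonded to N4, and the two nitrogens share a double bond. The reactant is a six-membered ring. C1-N3 breaks and C2-N4 breaks. C1-C5 rises to a double bond, C9-C2 rises to a double bond, and C5-C9 drops to a single bond. The two nitrogens leave as dinitrogen, while C1 and C2 end as the terminal carbons of the open chain.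

The step drawn here, read from left to right, is a retro-Diels-Alder loss of dinitrogen from a 3,6-dihydropyridazine to a diene.

The forecaster pictured both carbon-nitrogen bonds breaking at once through a cyclic six-electron transition state. The forecaster reasoned that nitrogen loss from such rings should run readily near room temperature. That should mean a barrier beneath those of fragmentations that release a hydrocarbon. The forecaster argued that the new nitrogen triple bond and a conjugated diene should make the step run downhill.

What follows is electronic energy at ωB97M-V/def2-TZVP on geometries from B3LYP-D3(BJ)/def2-SVP in the gas phase wherever nothing else is named, with each barrier counted from the reactant at its lowest located minimum. The calculation gives a barrier of 13.0 kcal/mol in electronic energy above the reactant at its lowest located minimum at ωB97M-V/def2-TZVP//B3LYP-D3(BJ)/def2-SVP in the gas phase. The blind forecast of 22.0 kcal/mol for the barrier in electronic energy above the reactant at its lowest located minimum at ωB97M-V/def2-TZVP//B3LYP-D3(BJ)/def2-SVP in the gas phase was 9.0 kcal/mol too high.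

That figure is only the first of several kinds. Zero-point energy is the vibrational energy that a molecule retains even in its lowest state. With that term included, the saddle point shows a barrier of 11.2 kcal/mol in electronic energy with zero-point energy above the reactant at its lowest located minimum at ωB97M-V/def2-TZVP//B3LYP-D3(BJ)/def2-SVP in the gas phase. Then comes a barrier of 11.1 kcal/mol in enthalpy above the reactant at its lowest located minimum at ωB97M-V/def2-TZVP//B3LYP-D3(BJ)/def2-SVP in the gas phase. Beyond that lies a barrier of 11.8 kcal/mol in free energy (harmonic, 1 atm) above the reactant at its lowest located minimum at ωB97M-V/def2-TZVP//B3LYP-D3(BJ)/def2-SVP in the gas phase. With the low modes handled separately, the figure is a barrier of 11.3 kcal/mol in free energy (low modes after Grimme, 1 atm) above the reactant at its lowest located minimum at ωB97M-V/def2-TZVP//B3LYP-D3(BJ)/def2-SVP in the gas phase. For the other standard state, the calculation has a barrier of 11.8 kcal/mol in free energy (harmonic, 1 M) above the reactant at its lowest located minimum at ωB97M-V/def2-TZVP//B3LYP-D3(BJ)/def2-SVP in the gas phase and a barrier of 11.3 kcal/mol in free energy (low modes after Grimme, 1 M) above the reactant at its lowest located minimum at ωB97M-V/def2-TZVP//B3LYP-D3(BJ)/def2-SVP in the gas phase.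

The path itself offers a second starting point, the minimum at its reactant end. Seen from there, the saddle point shows a barrier of 12.4 kcal/mol in electronic energy above the minimum at the reactant end of the path at ωB97M-V/def2-TZVP//B3LYP-D3(BJ)/def2-SVP in the gas phase.

Past the saddle point, the step leads to dinitrogen `N#N` and the open diene `C=C(Cl)C(=C)OC`. The step closes with a -41.6 kcal/mol reaction energy in electronic energy between the minima at the two ends of the path at ωB97M-V/def2-TZVP//B3LYP-D3(BJ)/def2-SVP in the gas phase. Beside it stands a -41.5 kcal/mol reaction energy in electronic energy between the separate, relaxed molecules of the two sides at ωB97M-V/def2-TZVP//B3LYP-D3(BJ)/def2-SVP in the gas phase. The blind forecast of -48.0 kcal/mol for the reaction energy in electronic energy between the separate, relaxed molecules of the two sides at ωB97M-V/def2-TZVP//B3LYP-D3(BJ)/def2-SVP in the gas phase was 6.5 kcal/mol too low. The last figure for this step is a -36.5 kcal/mol reaction energy in electronic energy between the minima at the two ends of the path at B3LYP-D3(BJ)/def2-SVP in the gas phase.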